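`[Pd+:2]<-1([CH2:3][CH2:1]c2ncc(cc2)/C=C/C(=O)c2ccc(Cl)c(c2)Cl)<-[n:6]2c(cc(cc2)C(C)(C)C)-c2cc(cc[n:4]12)C(C)(C)C`

My organic partner is an alkyl arm on Pd2. C3 sits on the metal, and its neighbour C1 carries a pyridine ring with an enone tail that ends in a dichlorophenyl ring. Here is the step. `[Pd+:2]<-1([CH2:3][CH2:1]c2ncc(cc2)/C=C/C(=O)c2ccc(Cl)c(c2)Cl)<-[n:6]2c(cc(cc2)C(C)(C)C)-c2cc(cc[n:4]12)C(C)(C)C>>[PdH+:2]<-1<-2(<-[CH2:3]=[CH:1]2c2ncc(/C=C/C(c3cc(Cl)c(Cl)cc3)=O)cc2)<-[n:4]2ccc(C(C)(C)C)cc2-c2cc(cc[n:6]12)C(C)(C)C` The step is a beta-hydride elimination at cationic palladium. What else does the metal carry? At the start Pd2 carries di-tert-butylbipyridine. Both geometries and energies were taken from OrbMol v2, which is a neural network potential. By the drawing, Pd2-H1 forms, and C1-H1 breaks; C1 joins Pd2 as part of the bound alkene. It is not drawn, but at the start H1 and C1 are already held by Pd2, an agostic contact. At the start C3 stands across Pd2 from N4, at the end the former H1 from N6, and no rearranged form was computed. The complex holds a single positive charge overall, with no counterion.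

A blind forecaster took up this step first, and it saw the structures, the kind of step and a remark on the starting form, and no number. It reasoned that the start was already a side-on held state, with the C1-H1 bond stretched and donating into the vacant site of an electron-hungry cationic metal, so the step only slid H1 from carbon to metal and the barrier had to be small. It judged the neutral bipyridine a modest donor and placed the tert-butyl groups too far from the reaction centre to matter much, with the chelate keeping the geometry square-planar throughout and the alkene roughly in the plane at the saddle point. The electron-poor pyridyl group on C1, it reasoned, made H1 a little less hydridic while stabilising the conjugated alkene that formed, and these opposing effects were of similar size. It also thought the substituted C1 weakened the agostic start through crowding, which trimmed the climb slightly, and that turning the alkene in the plane cost little. It committed to a small barrier and a somewhat late saddle point, with the contact of H1 to the metal almost fully formed and C1-H1 stretched well beyond its agostic length yet partly retained.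

Now the calculation. OrbMol v2 approximates ωB97M-V/def2-TZVPD; a small network taught at that level on like steps corrected its electronic energies. I begin at the bottom of the well and climb to the saddle point. Gas-phase electronic energy is meant, measured from the starting minimum, if nothing else is said. I get a 4.0 kcal/mol barrier in electronic energy. The path was traced from one starting conformer. The forecast of 5.0 kcal/mol for the barrier in electronic energy proved 1.0 kcal/mol too high. Where does the path end? The end minus the start comes to 0.9 kcal/mol in electronic energy, and the two count as level. Zero-point energy is not part of the electronic energies, while a hydrogen moves in this step. The thermal terms come from the potential without the correction. With heat counted, I read a free energy barrier of 3.5 kcal/mol at 298 K and one atmosphere (low modes treated after Grimme). In free energy at 298 K the end lies at 1.5 kcal/mol against the start.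

Now I walk the geometry. How far has H1 travelled from carbon? At the outset C1-H1 is 1.24 Å, at the top 1.72 Å. For C1-H1 in the transition structure the guess stood at 1.47 Å, 0.25 Å too short. What about its new contact? Pd2-H1 runs from 1.54 Å at the top to 1.51 Å at the finish. For Pd2-H1 in the transition structure the forecast was 1.60 Å, 0.06 Å too long. The angle C1-H1-Pd2 passes from 86° at the top to 65° at the finish. Next I check the carbons on the metal. Pd2-C1 is 2.26 Å at the outset and 2.23 Å at the top. Pd2-C3 is 1.99 Å at the outset, 2.09 Å at the top and 2.19 Å at the finish. Does the arm turn into an alkene? At the top C3-C1 measures 1.40 Å; it is 1.48 Å at the outset and 1.37 Å at the finish. Last comes the chelate. At the outset Pd2-N4 is 2.13 Å, at the top 2.09 Å, at the finish 2.06 Å. Pd2-N6 measures 2.13 Å at the top, against 2.07 Å at the outset and 2.18 Å at the finish.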